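`C[B:9](C)[O:3][CH:5]=[CH2:2].C[C@H](F)[CH:8]=[O:1]`

Exam question: trace this step along its path from the two partners to the product, and state where its transition state lies and how high its barrier stands.

The ring of atoms in which the bonds change holds six members, in this sequence: C2, C5, O3, B9, O1, C8, and back to C2. The reaction as drawn is `C[B:9](C)[O:3][CH:5]=[CH2:2].C[C@H](F)[CH:8]=[O:1]>>C[C@H](F)[C@H:8]([CH2:2][CH:5]=[O:3])[O:1][B:9](C)C`. As drawn, from left to right, this step is an aldol addition of a boron enolate to an aldehyde over a ring of six in which boron passes from the enolate's oxygen to the aldehyde's.

Read the left partner atom by atom. B9 carries two methyl groups and is bonded to O3. O3 is bonded to C5, and C5 is double-bonded to the methylene end C2. In the right partner, C8 is the aldehyde carbon, double-bonded to O1. Its neighbour bears a methyl group, a fluorine and a hydrogen.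

Now compare the two sides of the arrow. Two bonds form, C2-C8 and B9-O1, and one bond breaks, O3-B9. C5-O3 rises to a double bond, C2-C5 drops to a single bond, and O1-C8 drops to a single bond. In the product, B9 is bonded to O1 and still carries its two methyl groups. C5 and O3 now make up an aldehyde group, joined through C2 to C8, and C8 is drawn as a new stereocentre.

Two conventions apply to all that comes next. Throughout, the level is B3LYP-D3(BJ)/def2-SVP in the gas phase, the energies are given in electronic energy and a barrier is counted from the complex of the two partners, unless something else is named. For the bonds, charges are IAO charges and bond orders are Wiberg bond orders in the IAO basis.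

The atoms to look at near the reactant end of the path are C2 and C8, B9 and O1, and O3 with B9. The point at 1% of the stretch of the path in which the bonds change has an electronic energy at B3LYP-D3(BJ)/def2-SVP in the gas phase of 3.2 kcal/mol above the complex of the two partners, with 3.17 Å for C2-C8 (bond order 0.03), 2.33 Å for B9-O1 (0.13), 1.39 Å for O3-B9 (1.08).

Where does the transition state lie? The transition state comes at 43% of the stretch of the path in which the bonds change. At that saddle point, the six atoms C2, C5, O3, B9, O1 and C8 lie roughly as in the chair form of cyclohexane.

How high is the barrier? The calculation finds a barrier that comes to 8.4 kcal/mol in electronic energy above the complex of the two partners at B3LYP-D3(BJ)/def2-SVP in the gas phase. Right beside it stands a barrier that comes to 10.0 kcal/mol in electronic energy above the complex of the two partners at ωB97M-V/def2-TZVP//B3LYP-D3(BJ)/def2-SVP in the gas phase.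

How far have the three drawn bonds changed at the saddle point? The three forming and breaking bonds have made 41% of their change in bond order at the transition state, on average: by that measure (under 40% early, over 60% late) it is central; where it lies on the way, in per cent of the stretch, is another measure. Along the path the bonds change in one stage.

The bonds to read next are O3-B9, the one that breaks, and C2-C8, a new bond. The point at 100% of the stretch of the path in which the bonds change has an electronic energy at B3LYP-D3(BJ)/def2-SVP in the gas phase of 19.1 kcal/mol below the complex of the two partners, with 1.53 Å for C2-C8 (bond order 0.98), 1.38 Å for B9-O1 (1.14), 2.47 Å for O3-B9 (0.09). From the point at 100% of that stretch the energy has 3.6 kcal/mol yet to fall to the minimum at the product end of the path. For the step as a whole, the calculation reports a -22.7 kcal/mol reaction energy in electronic energy between the minima at the two ends of the path at B3LYP-D3(BJ)/def2-SVP in the gas phase.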